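`O=[C:2]1[CH:3]=[C:6](Cl)[C@H:7]1Br>>O=[C:2]=[CH:3]/[C:6](Cl)=[CH:7]/Br`

`O=[C:2]1[CH:3]=[C:6](Cl)[C@H:7]1Cl>>O=[C:2]=[CH:3]/[C:6](Cl)=[CH:7]/Cl`

The two reactions shown share their class: either one, taken from left to right as drawn, is an electrocyclic ring opening of a cyclobutenone to a vinylketene.

The single change between the two structures is the halogen on C7: bromine in the bromo member, chlorine in the chloro member. The left-hand side of each reaction is a closed four-membered ring bearing a ketone oxygen. The right-hand side is an open chain with no ring left. For both members the same bonds change. The C2-C7 bond breaks, and the ring opens there. C2-C3 rises to a double bond, which gives C2 double bonds to its oxygen and to C3 on the right-hand side. C6-C7 rises to a double bond. C3-C6 drops to a single bond. The changed halogen stands directly on an atom whose bonds change. On the left-hand side, C7 is a ring carbon at one end of the C2-C7 bond. On the right-hand side, C7 is the end carbon of the chain, joined to C6 by the double bond.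

One definition serves both members: right-hand side less left-hand side, taken between the reactant and the product, each at its lowest located minimum; only the level changes; the reaction energies stay electronic and in the gas phase; lower means more negative or less positive, and a lower member is named only where the two differ by more than 1.0 kcal/mol; the structures of reactants and products were optimised once, at B3LYP-D3(BJ)/def2-SVP, and both levels use them.

The reaction energies at B3LYP-D3(BJ)/def2-SVP are -2.6 kcal/mol (the bromo member) and -3.7 kcal/mol (the chloro member); the difference comes to 1.1 kcal/mol, and the lower value belongs to the chloro member.

At B3LYP-D3(BJ)/def2-TZVP the reaction energy of the bromo member is -3.9 kcal/mol and that of the chloro member -5.0 kcal/mol: a difference of 1.1 kcal/mol, and the chloro member lies lower.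

The difference, the chloro member's reaction energy less the bromo member's, is itself a reaction energy: that of a formal exchange, the chloro member's reaction run forwards and the bromo member's run backwards.

The shifts from B3LYP-D3(BJ)/def2-SVP to B3LYP-D3(BJ)/def2-TZVP are -1.3 kcal/mol (the bromo member) and -1.3 kcal/mol (the chloro member): the difference stays at -1.1 kcal/mol, the same to the tenth.

From 307 reactions of this class 350 pairs were formed and counted: a pair's difference changes by a median of 0.7 kcal/mol, against 1.9 kcal/mol for a reaction energy alone, both as sizes; in eight pairs out of ten the change is 1.4 kcal/mol or less; ranking is possible at B3LYP-D3(BJ)/def2-SVP for 259 pairs: at B3LYP-D3(BJ)/def2-TZVP the ranking comes out the same in 220, opposite in none, too close to call in 39; this pair was itself counted.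

If a further pair from the class is to be judged, take the difference as it stands at B3LYP-D3(BJ)/def2-SVP and use that value at B3LYP-D3(BJ)/def2-TZVP: eight pairs out of ten stay within 1.4 kcal/mol; the ranking is kept in 220 of 259 ranked pairs; single reaction energies are shifted at least twice as much, 1.9 kcal/mol against 0.7 kcal/mol in the median; agreement between the two settings is counted; the accuracy of either level is a separate matter.

In this pair the difference is the same to the tenth at both settings, within the rule's 1.4 kcal/mol; at B3LYP-D3(BJ)/def2-SVP as at B3LYP-D3(BJ)/def2-TZVP, the lower reaction energy belongs to the chloro member.

How often such an estimate holds was counted on some computed cases of the class; for further cases it may hold less often.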